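Put this step on the board and look at it with me: `C[C:6](=[O:1])[CH:7]=[C:10]=[O:5].c1csc([C:3]#[CH:9])c1>>C[c:6]1[o:1][cH:9][c:3](-c2cccs2)[c:10](=[O:5])[cH:7]1`. The forecaster thought that O1, C6, C7 and C10 should work as one four-atom unit, with the triple bond C9-C3 as the other component. As drawn, from left to right, this step is a [4+2] cycloaddition of an alpha-oxoketene with an alkyne to a 4H-pyran-4-one. Partner A is `C[C:6](=[O:1])[CH:7]=[C:10]=[O:5]`, which bears O1, O5, C6, C7 and C10, and partner B is `[CH:9]#[C:3]c1cccs1`, which bears C3 and C9. Two new bonds must form, O1-C9 and C10-C3. The product is drawn with a six-membered ring that holds one oxygen atom, and the thiophene ring stays attached to C3.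

How high should the barrier be? The forecaster reasoned that C10 should be strongly electrophilic and that conjugation should hold the four-atom unit ready. It thought the alkyne a poor reaction partner, and it expected the thiophene ring to help only moderately. The forecaster inferred a barrier from these judgments, counted from the complex of the two partners.

And what about the two new bonds? The forecaster expected the alkyne's pi system to attack C10, so C10-C3 should be the short one of the pair at the saddle point. It reasoned that the thiophene ring should help there, which is probably mistaken, since a thiophene ring on C3 makes C9, not C3, the more nucleophilic end of the alkyne. It expected O1-C9 to be the weaker contact, and that bond should stay long. Where should the saddle point lie along the path? The forecaster argued that the ring closure would still be incomplete there and that the stabilization of the product would still be ungained. It concluded that the transition state should be central.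

Now turn to the calculation. The path has a single stage. Start with the oxygen end of the new ring. The optimised saddle point has an O1-C9 distance of 2.03 Å at the transition state. The forecast of 2.50 Å for O1-C9 came out 0.47 Å too long. Now move to the carbon end, where you find a C10-C3 distance of 2.18 Å. The forecast of 2.05 Å for C10-C3 came out 0.13 Å too short, which counts as a hit. But the forecast that C10-C3 would be the shorter of the pair at the saddle point does not hold. At the product end the ring carries an O1-C9 distance of 1.35 Å at the product end of the path and a C10-C3 distance of 1.48 Å.

Bond orders are Wiberg bond orders in the IAO basis and charges are IAO charges, at B3LYP-D3(BJ)/def2-SVP. With that settled, how far have the bonds come? At the saddle point the two forming bonds carry a bond order of 0.29 for O1-C9 at the transition state and a bond order of 0.28 for C10-C3. On average the two forming bonds stand at 26% of their change in bond order. The blind forecast that the transition state would be central does not hold: the saddle point is early.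

What of the bonds already there? Partner A shows a bond order of 1.25 for C6-C7 at the transition state, a bond order of 1.56 for O1-C6 and a bond order of 1.41 for C7-C10. Partner B shows a bond order of 2.36 for C9-C3. Has charge moved between the two? Partner B has given up 0.07 e of charge at the transition state, and partner A has taken up 0.07 e of charge at the transition state. Which pair of frontier orbitals lies closer? The gap from the HOMO of partner B to the LUMO of partner A at B3LYP-D3(BJ)/def2-SVP, 4.6 eV, is smaller than the gap from the HOMO of partner A to the LUMO of partner B at B3LYP-D3(BJ)/def2-SVP, 5.8 eV.

Now for the energies: barriers are counted from the complex of the two partners; unless something else is named they are given in electronic energy, in the gas phase, at ωB97M-V/def2-TZVP//B3LYP-D3(BJ)/def2-SVP. What does bending the partners cost, and what comes back? The electronic distortion energy of partner A at B3LYP-D3(BJ)/def2-SVP in the gas phase, 15.3 kcal/mol, is larger than that of partner B, 13.1 kcal/mol. Against that cost stands an electronic interaction energy of -10.5 kcal/mol between the two distorted partners at the transition state at B3LYP-D3(BJ)/def2-SVP in the gas phase. The step as a whole comes to a reaction energy of -51.7 kcal/mol in electronic energy between the minima at the two ends of the path at ωB97M-V/def2-TZVP//B3LYP-D3(BJ)/def2-SVP in the gas phase. So how high is the pass from the complex? Keeping the structures of the saddle point and of the minima on both sides as B3LYP-D3(BJ)/def2-SVP gave them, the barrier in electronic energy above the complex of the two partners in the gas phase is 24.2 kcal/mol at B3LYP-D3(BJ)/def2-SVP, 23.2 kcal/mol at B3LYP-D3(BJ)/6-31G(d), 29.0 kcal/mol at M06-2X/6-31G(d), 24.8 kcal/mol at PBE0-D3(BJ)/def2-TZVP and 30.2 kcal/mol at ωB97M-V/def2-TZVP. The blind forecast of 25.0 kcal/mol for the barrier in electronic energy above the complex of the two partners at ωB97M-V/def2-TZVP//B3LYP-D3(BJ)/def2-SVP in the gas phase came out 5.2 kcal/mol too low.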